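Student: Take `O[C:3](O)=[O:2].N=[C:9](N)[NH2:7]>>[H]/N=[C:9](/N)[O:2][C:3](O)(O)[NH2:7]`: how far does the barrier of this step depend on the kind of calculation, and what do I allow for on a next step of its class?

Tutor: Two bonds have to be made and one broken: C3-N7 and O2-C9 form, and C9-N7 breaks. In the same step, C3-O2 drops to a single bond. These four bonds, with their elements, mark out the class of the step. A class means here the same pattern of bonds that form, break or change their order, between the same elements; its members are steps of two public data sets, computed anew.

Now look at the two molecules. The one on the left is carbonic acid, neutral as drawn: its central carbon C3 carries two hydroxyl groups and a double bond to O2. The one on the right is guanidine, also neutral as drawn: its central carbon C9 carries three nitrogens, namely an imine nitrogen held by a double bond and two amino groups, one of which is N7. Each central carbon therefore brings one reacting atom besides itself: O2 on C3, and N7 on C9. The two hydroxyl groups on C3 stay as they are, and so do the imine nitrogen and the other amino group on C9. N7 keeps both its hydrogens, and no hydrogen changes its atom anywhere in the step. At the saddle point, the reacting atoms C3, O2, C9 and N7 form a ring of four atoms. New in the product is the oxygen bridge: O2 links C3 and C9. C3 now bears N7, O2 and the two hydroxyl groups, all by single bonds, and C9 bears O2 where it held N7.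

On geometries from B3LYP-D3(BJ)/def2-SVP throughout: electronic energies in the gas phase, with barriers from the separated molecules.

This step's barrier reads 57.6 kcal/mol at B3LYP/def2-SVP and 52.3 kcal/mol at B3LYP-D3(BJ)/def2-SVP, a move by -5.3 kcal/mol.

Of its class 121 steps are computed alike: for them that move has a median of -5.4 kcal/mol, and eight of ten lie between -7.3 kcal/mol and -4.1 kcal/mol: this step lies inside that span.

A next step of this class computed alike: its barrier at B3LYP/def2-SVP plus the class's median, give or take 1.9 kcal/mol, is what to expect at B3LYP-D3(BJ)/def2-SVP: it held in eight of ten or more of these steps.

For this step too the sum came within the allowance: 52.2 kcal/mol, 0.1 kcal/mol from its barrier at B3LYP-D3(BJ)/def2-SVP; taken as it is, the barrier at B3LYP/def2-SVP misses that at B3LYP-D3(BJ)/def2-SVP by 5.3 kcal/mol; this step is one of the 121 steps counted.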